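Which bonds have to be made and broken in `C[SiH:5](C)[CH2:3][C:4](c1ccncc1)=[O:7]>>C[SiH:5](C)[O:7][C:4](c1ccncc1)=[CH2:3]`, and how far does its barrier depend on the kind of calculation?

One bond has to be made and one broken: Si5-O7 forms and Si5-C3 breaks. As drawn, from left to right, this step is a 1,3-shift of a silyl group from carbon to oxygen.

Let us read the reactant slowly, beginning at the silicon end. It is a ketone with a dimethylsilyl group on the carbon next to the carbonyl. Si5 carries two methyl groups, one hydrogen and the methylene carbon C3. C3 carries two hydrogens and stands between Si5 and the carbonyl carbon C4. C4 is double-bonded to O7 and also bears a pyridine ring. The pyridine ring is a ring of six atoms, one of them nitrogen. Its link to C4 runs through the ring carbon opposite that nitrogen.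

Now look at the three atoms C3, C4 and O7 as one unit. In the reactant the silyl group stands on C3, at one end of that unit, and O7, at the other end, has C4 as its one neighbour. Two further bonds change their order in the same step. C3-C4 rises to a double bond. C4-O7 drops to a single bond. The two methyl groups on silicon, the hydrogen on silicon and the pyridine ring stay as drawn.

The product is a silyl enol ether: O7 now links Si5 to C4, and C3 is a terminal methylene carbon, joined to C4 by the new double bond.

Counted from the reactant at its lowest located minimum: electronic energies, gas phase, geometries from B3LYP-D3(BJ)/def2-SVP throughout. At M06-2X/def2-TZVP this step's barrier is 30.8 kcal/mol, at ωB97M-V/def2-TZVP 30.4 kcal/mol: a move by -0.4 kcal/mol. Of its class 118 steps are computed alike: for them that move has a median of -0.6 kcal/mol, and eight of ten lie between -0.9 kcal/mol and -0.4 kcal/mol: this step lies at the upper edge of that span. What to allow for on a next step of this class computed alike: 0.3 kcal/mol around the barrier at M06-2X/def2-TZVP with the class's median added, as in eight of ten or more of these steps. For this step too the sum came within the allowance: 30.2 kcal/mol, 0.2 kcal/mol from its barrier at ωB97M-V/def2-TZVP; with nothing added the two barriers lie 0.4 kcal/mol apart; this step is one of the 118 steps counted.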